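On seeing `C[O:2][NH:3][N:9]=[C:5]=N` beside `[H]/N=[C:5](\[N:9]=[N:3]/[H])[O:2]C`, the forecaster thought of a methoxy group handed from a nitrogen to a carbon within one molecule. What can be read from the drawings alone? In the reactant O2 is bonded to N3, N3 to N9, and N9 to C5. In the product O2 is bonded to C5. O2-N3 breaks, C5-O2 forms, and the four reacting atoms O2, N3, N9 and C5 make up a ring of four atoms at the transition state.

What would set the height of the barrier? The forecaster reasoned that a four-membered ring with oxygen bridging nitrogen and carbon is an awkward arrangement for such a shift. It reasoned also that the bond given up is weak and that the carbon should accept the oxygen lone pair readily. From these opposing considerations the forecaster inferred its figure for the barrier.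

Where would the oxygen sit? The forecaster pictured it roughly between its two partners. It expected the old bond to nitrogen to be stretched beyond its normal value, and it expected the new bond to carbon to be long as well. The forecaster judged that the product should lie well below the reactant, and it thought this would tilt the transition state toward the reactant in energy only. In geometry the forecaster expected a central transition state.

The RGD1 data set reports no path followed from this saddle point at a DFT level; it assigned the saddle point to this reaction with a trained classifier. The saddle point and the energies are the set's: electronic energies at B3LYP-D3/TZVP in the gas phase, each side as the set optimised it. Ours, at B3LYP-D3(BJ)/def2-SVP on the set's geometries, are the bond orders (Wiberg, IAO basis) and the IAO charges. The direction told here is the opposite of the one that the set lists, and the barrier at the set's level is counted from the set's own energies of the saddle point and of the side told here as the reactant.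

What has to be known about the bridging oxygen is its distance to each partner. For the bond to nitrogen, the optimised saddle point has O2-N3 measuring 2.01 Å at the transition state. On this distance, the forecast of 1.75 Å for O2-N3 was 0.26 Å too short. For the bond to carbon, the same geometry shows C5-O2 measuring 2.05 Å. The forecast of 1.95 Å for C5-O2 was 0.10 Å too short, which counts as a hit.

Distances do not say how much bonding remains; what do the bond orders give? The analysis assigns an O2-N3 bond order of 0.48 and a C5-O2 bond order of 0.32. The other two sides of the ring need a number too, and they come out as an N9-N3 bond order of 1.46 and a C5-N9 bond order of 1.48.

How far has each of the forming and breaking bonds come, as a share of its whole change? Counted that way, O2-N3 has made 50% of its change in bond order, and C5-O2 has made 29% of its change in bond order. At the transition state, C5-O2 is less advanced than O2-N3. For the pair as one figure, the two forming and breaking bonds have made 40% of their change in bond order on average at the transition state. As to the position of the saddle point, the blind forecast that the transition state would be central does not hold: the saddle point is early.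

Now the energies. How do the two sides stand against each other? The calculation finds a reaction energy of -29.0 kcal/mol. How high is the way back? It comes with a reverse barrier of 71.9 kcal/mol above the product. And the climb in the direction told here? The saddle point gives a barrier above the reactant that comes to 42.9 kcal/mol. Regarding that height, the blind forecast of 36.0 kcal/mol for the barrier was 6.9 kcal/mol too low.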